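What could the forecaster see? It had the structures, the bonds that change, the level and the medium, and no number from the calculation. The step on the page runs `[BH3-:9][NH3+:4].c1ccc([C:5](C2CC2)=[O:2])cc1>>[BH2:9][NH2:4].c1ccc([C@@H:5](C2CC2)[OH:2])cc1`. The step drawn here, read from left to right, is a transfer of two hydrogens from an amine borane to a carbonyl group. Partner A is `[BH3-:9][NH3+:4]`, which bears H4, N4, H9 and B9, and partner B is `[O:2]=[C:5](c1ccccc1)C1CC1`, which bears O2 and C5.

What do the drawings give away? In partner A, boron and nitrogen are joined, H9 stands on B9 and H4 stands on N4, with a formal negative charge on B9 and a formal positive charge on N4. In partner B, C5 carries a phenyl ring and a cyclopropyl ring and is double-bonded to O2. As drawn, H9 goes from B9 to C5 and H4 goes from N4 to O2. Two bonds form, H4-O2 and H9-C5, and two break, H4-N4 and B9-H9, while C5-O2 drops to a single bond.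

What barrier might a reader of these structures name? The forecaster reasoned that the phenyl ring and the cyclopropyl group release electrons toward the carbonyl group. It reasoned that this makes C5 less electrophilic and the hydride transfer harder. The forecaster argued that a cyclic arrangement avoids charge separation and lowers the barrier. The forecaster guessed a figure for the barrier from these two thoughts.

And the look of the saddle point? The forecaster thought the boron-hydrogen bond weak. The forecaster reasoned that the hydride would move first and that the proton on N4 would lag. It expected H4 to stay close to N4 and the forming H4-O2 bond to be the longer one. It judged the transition state central overall.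

How high is the climb? Energies are given in electronic energy with zero-point energy at ωB97M-V/def2-TZVP//B3LYP-D3(BJ)/def2-SVP in the gas phase, unless something else is named, and a barrier is counted from the complex of the two partners. The partners meet across two orbital gaps, and the gap from the HOMO of partner A to the LUMO of partner B at B3LYP-D3(BJ)/def2-SVP, 5.7 eV, is smaller than the gap from the HOMO of partner B to the LUMO of partner A at B3LYP-D3(BJ)/def2-SVP, 7.1 eV. Bending each partner into its saddle-point shape has a price, and the electronic distortion energy of partner B at B3LYP-D3(BJ)/def2-SVP in the gas phase, 16.4 kcal/mol, is smaller than that of partner A, 23.4 kcal/mol. The climb from the complex is the number to settle. With the saddle point and the minima on both sides kept as optimised at B3LYP-D3(BJ)/def2-SVP, the barrier in electronic energy with zero-point energy above the complex of the two partners in the gas phase comes to 13.5 kcal/mol at B3LYP-D3(BJ)/def2-SVP, 17.4 kcal/mol at B3LYP-D3(BJ)/6-31G(d), 16.4 kcal/mol at M06-2X/6-31G(d), 16.8 kcal/mol at ωB97X-D/def2-TZVP and 16.6 kcal/mol at ωB97M-V/def2-TZVP. The blind forecast of 23.0 kcal/mol for the barrier in electronic energy with zero-point energy above the complex of the two partners at ωB97M-V/def2-TZVP//B3LYP-D3(BJ)/def2-SVP in the gas phase lies 6.4 kcal/mol over the calculated value.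

What lies beyond the saddle point? The path has a single stage. Its balance comes to a -10.8 kcal/mol reaction energy in electronic energy with zero-point energy between the minima at the two ends of the path at ωB97M-V/def2-TZVP//B3LYP-D3(BJ)/def2-SVP in the gas phase.

Where do the moving hydrogens stand? The charges are IAO charges and the bond orders are of Wiberg's kind, in the IAO basis, at B3LYP-D3(BJ)/def2-SVP. H4 starts out on N4, with H4-N4 measuring 1.03 Å at the reactant end of the path. The saddle point then has H4-N4 measuring 1.18 Å at the transition state. The forecast of 1.15 Å for H4-N4 is 0.03 Å shorter than the calculated value and counts as a hit.

On the oxygen side, the path ends with H4-O2 measuring 0.97 Å at the product end of the path. The optimised saddle point has H4-O2 measuring 1.32 Å at the transition state. The forecast of 1.40 Å for H4-O2 is 0.08 Å longer than the calculated value and counts as a hit.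

And H9? It starts out on boron, with B9-H9 measuring 1.23 Å at the reactant end of the path, and the saddle point has B9-H9 measuring 1.36 Å at the transition state. Its new partner C5 holds it at the close of the path, with H9-C5 measuring 1.11 Å at the product end of the path, and at the saddle point the calculation has H9-C5 measuring 1.40 Å at the transition state.

How much charge has crossed between the partners? Partner A has given up 0.25 e of charge at the transition state, and partner B has taken up 0.25 e of charge at the transition state.

How far have the bonds come? H4-O2 stands at 35% of its change in bond order at the transition state, and H4-N4 stands at 34% of its change in bond order. On the other hydrogen, B9-H9 stands at 48% of its change in bond order, and H9-C5 stands at 45% of its change in bond order. The four forming and breaking bonds have made 40% of their change in bond order on average. The blind forecast that the transition state would be central holds: the transition state is central.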